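In `C/[C:4](N)=[N:9]\[CH:1]=[C:7](/C)N>>C[C:4]1(N)[N:9]=[CH:1][C:7]1(C)N`, C4 and C7, the two ends of the chain, each bear a methyl group and an amino group, C1 between them bears one hydrogen, and N9 bears no hydrogen or other group. This step is classed by the bonds that change in it: a carbon-carbon bond forms, a carbon-nitrogen single bond becomes a double bond, a carbon-carbon double bond becomes a single bond and a carbon-nitrogen double bond becomes a single bond; the other members are steps that start from one molecule, taken from a public data set and computed anew, that share this pattern. The class takes in which changing bonds share an atom and leaves out all else in a structure; in size the members go up to 10 non-hydrogen atoms. The reactant `C/[C:4](N)=[N:9]\[CH:1]=[C:7](/C)N` is an open chain of four reacting atoms, with C4 double-bonded to N9, N9 singly bonded to C1, and C1 double-bonded to C7. The two double bonds of the chain are therefore joined through C1-N9, and C4 and C7 stand at its two ends, unbonded to each other. The new bond C4-C7 forms between these ends. In the same step, C7-C1 drops to a single bond, C1-N9 rises to a double bond and C4-N9 drops to a single bond. The product `C[C:4]1(N)[N:9]=[CH:1][C:7]1(C)N` holds a new four-membered ring, closed by C4-C7. C4 now bears its methyl and amino groups along with single bonds to N9 and C7, C7 bears its methyl and amino groups along with single bonds to C1 and C4, and C1 bears its hydrogen.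
Counted from the minimum at the reactant end of the path: electronic energies, gas phase, geometries from B3LYP-D3(BJ)/def2-SVP throughout. 41.8 kcal/mol at B3LYP/def2-SVP, 41.0 kcal/mol at B3LYP-D3(BJ)/def2-SVP: this step's barrier moves by -0.8 kcal/mol between the two. Eight of ten of the 289 steps of its class computed alike show a move between -0.8 kcal/mol and +0.1 kcal/mol, with a median of -0.3 kcal/mol: this step lies at the lower edge of that span. A small median move, -0.3 kcal/mol: the allowance is what to mind; the barrier at B3LYP-D3(BJ)/def2-SVP of a next step computed alike is estimated by its barrier at B3LYP/def2-SVP with the class's median added, give or take 0.5 kcal/mol: the sum lay that near in eight of ten or more of the steps counted. Taken as it is, this step's barrier at B3LYP/def2-SVP misses the one at B3LYP-D3(BJ)/def2-SVP by 0.8 kcal/mol; the sum with the median, 41.5 kcal/mol, is 0.5 kcal/mol off, within the allowance. This step is itself among the 289 steps counted.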